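`O=[C:1]1[C@H:7]2C[C@H](c3ccco3)[C@H:3]([CH:9]=[CH:8]2)[O:4]1`

Let us look at the drawing first. C1 is a carbonyl carbon bonded to the ring oxygen O4 and to C7, so a cyclic ester bridge spans the carbocycle. O4 sits on C3, and the neighbour of C3 on the saturated side bears a furan ring. C3 is also bonded to the alkene carbon C9, while C7 is bonded to the other alkene carbon, C8, and to a methylene group.

We write the step on the board: `O=[C:1]1[C@H:7]2C[C@H](c3ccco3)[C@H:3]([CH:9]=[CH:8]2)[O:4]1>>O=[C:1]=[O:4].c1coc([C@H]2C[CH:7]=[CH:8][CH:9]=[CH:3]2)c1`.

As drawn, from left to right, this step is a retro-Diels-Alder loss of carbon dioxide from the bicyclic adduct of a 2-pyrone and an alkene.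

Reading both sides, C7-C1 and C3-O4 break. C7-C8 and C9-C3 rise to double bonds, C8-C9 drops to a single bond, and O4-C1 gains double-bond character.

What should all this cost? The forecaster reasoned that the bent ester carbonyl straightening into linear carbon dioxide would supply the main pull. It expected this loss of a bridge to be easier than the loss of a hydrocarbon bridge. The forecaster reasoned that the rigid bicycle should release energy on fragmenting, and that this should ease both the barrier and the reaction energy. The forecaster expected a downhill reaction from carbon dioxide and a conjugated diene, but it thought the two lost sigma bonds would keep the step from being strongly exothermic.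

So how high is the climb? The level is ωB97M-V/def2-TZVP//B3LYP-D3(BJ)/def2-SVP in the gas phase, the energies are given in electronic energy and a barrier is counted from the reactant at its lowest located minimum, unless something else is named. The calculation gives a barrier of 39.5 kcal/mol in electronic energy above the reactant at its lowest located minimum at ωB97M-V/def2-TZVP//B3LYP-D3(BJ)/def2-SVP in the gas phase. The blind forecast of 33.0 kcal/mol for the barrier in electronic energy above the reactant at its lowest located minimum at ωB97M-V/def2-TZVP//B3LYP-D3(BJ)/def2-SVP in the gas phase turned out 6.5 kcal/mol too low.

That is the bare electronic number, and we can now dress it term by term. Zero-point energy is the vibrational energy that a molecule keeps even in its lowest vibrational state. With that term in, we arrive at a barrier of 36.9 kcal/mol in electronic energy with zero-point energy above the reactant at its lowest located minimum at ωB97M-V/def2-TZVP//B3LYP-D3(BJ)/def2-SVP in the gas phase. Enthalpy brings us to a barrier of 37.4 kcal/mol in enthalpy above the reactant at its lowest located minimum at ωB97M-V/def2-TZVP//B3LYP-D3(BJ)/def2-SVP in the gas phase. Next on the board goes a barrier of 35.9 kcal/mol in free energy (harmonic, 1 atm) above the reactant at its lowest located minimum at ωB97M-V/def2-TZVP//B3LYP-D3(BJ)/def2-SVP in the gas phase. Treating the low modes after Grimme, we write a barrier of 36.3 kcal/mol in free energy (low modes after Grimme, 1 atm) above the reactant at its lowest located minimum at ωB97M-V/def2-TZVP//B3LYP-D3(BJ)/def2-SVP in the gas phase. Passing to the other standard state, we have a barrier of 35.9 kcal/mol in free energy (harmonic, 1 M) above the reactant at its lowest located minimum at ωB97M-V/def2-TZVP//B3LYP-D3(BJ)/def2-SVP in the gas phase, and beside it a barrier of 36.3 kcal/mol in free energy (low modes after Grimme, 1 M) above the reactant at its lowest located minimum at ωB97M-V/def2-TZVP//B3LYP-D3(BJ)/def2-SVP in the gas phase.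

Now we keep the geometries and change the functional. With the saddle point and the minima on both sides kept as optimised at B3LYP-D3(BJ)/def2-SVP, the barrier in electronic energy above the reactant at its lowest located minimum in the gas phase comes to 32.7 kcal/mol at B3LYP-D3(BJ)/def2-SVP, 40.0 kcal/mol at M06-2X/def2-TZVP, 38.0 kcal/mol at PBE0-D3(BJ)/def2-SVP, 39.9 kcal/mol at ωB97X-D/def2-SVP and 39.5 kcal/mol at ωB97M-V/def2-TZVP. We then step away from the geometry's own level, one functional at a time. First, in electronic energy in the gas phase, the change from B3LYP-D3(BJ)/def2-SVP to PBE0-D3(BJ)/def2-SVP//B3LYP-D3(BJ)/def2-SVP raises the barrier, counted from the reactant at its lowest located minimum, by 5.3 kcal/mol. Next, in electronic energy in the gas phase, the change from B3LYP-D3(BJ)/def2-SVP to ωB97X-D/def2-SVP//B3LYP-D3(BJ)/def2-SVP raises the barrier, counted from the reactant at its lowest located minimum, by 7.2 kcal/mol. And in the third case, in electronic energy in the gas phase, the change from B3LYP-D3(BJ)/def2-SVP to M06-2X/def2-TZVP//B3LYP-D3(BJ)/def2-SVP raises the barrier, counted from the reactant at its lowest located minimum, by 7.3 kcal/mol.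

Last we surround the molecule with a continuum. At B3LYP-D3(BJ)/def2-SVP, in electronic energy, a conductor-like polarizable continuum model of acetonitrile in place of the gas phase lowers the barrier, counted from the reactant at its lowest located minimum, by 2.4 kcal/mol. Then, in the same solvent, at B3LYP-D3(BJ)/def2-SVP, in electronic energy, the SMD (solvation model based on density) continuum model of acetonitrile in place of the gas phase lowers the barrier, counted from the reactant at its lowest located minimum, by 2.0 kcal/mol. Moving to the other solvent, at B3LYP-D3(BJ)/def2-SVP, in electronic energy, a conductor-like polarizable continuum model of toluene in place of the gas phase lowers the barrier, counted from the reactant at its lowest located minimum, by 1.2 kcal/mol. And there again, at B3LYP-D3(BJ)/def2-SVP, in electronic energy, the SMD (solvation model based on density) continuum model of toluene in place of the gas phase moves the barrier, counted from the reactant at its lowest located minimum, by 1.0 kcal/mol: the two values count as about the same.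

Where does the step lead? The path ends with a reaction energy of -5.0 kcal/mol in electronic energy between the minima at the two ends of the path at ωB97M-V/def2-TZVP//B3LYP-D3(BJ)/def2-SVP in the gas phase. The geometry's own functional has a reaction energy of -8.0 kcal/mol in electronic energy between the minima at the two ends of the path at B3LYP-D3(BJ)/def2-SVP in the gas phase. We also write a reaction energy of -1.9 kcal/mol in electronic energy between the separate, relaxed molecules of the two sides at ωB97M-V/def2-TZVP//B3LYP-D3(BJ)/def2-SVP in the gas phase. The blind forecast of -10.0 kcal/mol for the reaction energy in electronic energy between the separate, relaxed molecules of the two sides at ωB97M-V/def2-TZVP//B3LYP-D3(BJ)/def2-SVP in the gas phase turned out 8.1 kcal/mol too low.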